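The 3-nitrophenyl member is drawn as `[CH2:2]=[N+:8]=[N-:6].O=[N+]([O-])c1cccc([C:3]#[CH:5])c1>>O=[N+]([O-])c1cccc([C:3]2=[CH:5][N:6]=[N:8][CH2:2]2)c1`, and the pentafluorophenyl member as `[CH2:2]=[N+:8]=[N-:6].Fc1c(F)c(F)c([C:3]#[CH:5])c(F)c1F>>Fc1c(F)c(F)c([C:3]2=[CH:5][N:6]=[N:8][CH2:2]2)c(F)c1F`.

The two reactions shown share their class: either one, taken from left to right as drawn, is a 1,3-dipolar cycloaddition of a diazo compound to an alkyne.

Both the 3-nitrophenyl member and the pentafluorophenyl member have the same diazo compound on the left-hand side, with its methylene carbon C2 bonded to N8 and N8 bonded to the terminal N6; N8 carries a formal positive charge and N6 a formal negative one. Beside it stands in each case a terminal alkyne, C3 triply bonded to C5, with a hydrogen on C5 and an aryl group on C3. On the right-hand side of each reaction stands one molecule, which holds a ring of five atoms: C2, C3, C5, N6 and N8. The right-hand side has two bonds that the left-hand side lacks: C2-C3 forms, and N6-C5 forms. No pair of atoms bonded on the left-hand side is parted on the right-hand side, and the formal charges are gone. C2-N8 drops to a single bond, and C3-C5, triple on the left-hand side, is drawn double in the ring.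

The one group that is changed is the aryl group. On both sides of each reaction it is bonded directly to C3, an atom whose bonds change. In the 3-nitrophenyl member, the nitro group stands further off, at the meta position of the phenyl ring relative to the bond to C3. In the pentafluorophenyl member, fluorine occupies each of the five remaining ring positions.

Lower means more negative or less positive, and a lower member is named only where the two differ by more than 1.0 kcal/mol; a reaction energy is, for both members, the difference between the separate, relaxed molecules of the two sides, left-hand side subtracted from right-hand side; at neither level is a structure relaxed again: reactants and products stand as optimised at B3LYP-D3(BJ)/def2-SVP; the four reaction energies are electronic energies, computed for the gas phase. The 3-nitrophenyl member has a reaction energy of -55.0 kcal/mol at B3LYP-D3(BJ)/def2-SVP, the pentafluorophenyl member one of -56.8 kcal/mol, so that the pentafluorophenyl member lies 1.8 kcal/mol lower. Taken at B3LYP-D3(BJ)/def2-TZVP, the reaction energy is -50.1 kcal/mol in the 3-nitrophenyl member's case and -51.1 kcal/mol in the pentafluorophenyl member's; with a difference of 1.0 kcal/mol no lower member is named. The difference, the pentafluorophenyl member's reaction energy less the 3-nitrophenyl member's, is itself a reaction energy: that of a formal exchange, the pentafluorophenyl member's reaction run forwards and the 3-nitrophenyl member's run backwards. The shifts from B3LYP-D3(BJ)/def2-SVP to B3LYP-D3(BJ)/def2-TZVP are +4.9 kcal/mol (the 3-nitrophenyl member) and +5.7 kcal/mol (the pentafluorophenyl member); the difference between the two changes by 0.8 kcal/mol, from -1.8 kcal/mol to -1.0 kcal/mol. In this class, where 566 pairs of 491 reactions are counted, a pair's difference changes by a median of 0.6 kcal/mol, against 5.3 kcal/mol for a reaction energy alone, both as sizes; in eight pairs out of ten the change is 1.2 kcal/mol or less; ranking is possible at B3LYP-D3(BJ)/def2-SVP for 448 pairs: at B3LYP-D3(BJ)/def2-TZVP the ranking comes out the same in 390, opposite in 3, too close to call in 55; this pair was itself counted for the class. Looking ahead to the next pair of this class, the difference at B3LYP-D3(BJ)/def2-TZVP can be put equal to the one at B3LYP-D3(BJ)/def2-SVP, a rule that is off by 1.2 kcal/mol or less eight times out of ten; in 390 of the 448 ranked pairs the lower member stays the same; for a single reaction energy the median shift is 5.3 kcal/mol: at least twice a difference's 0.6 kcal/mol; the counts compare one setting with the other and give no verdict on either level. For this pair the rule is off by 0.8 kcal/mol, a miss within the 1.2 kcal/mol that covers eight pairs in ten; the ranking that can be given at B3LYP-D3(BJ)/def2-SVP, with the pentafluorophenyl member lower, is too close to call at B3LYP-D3(BJ)/def2-TZVP.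

How often such an estimate holds was counted on some computed cases of the class; for further cases it may hold less often.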